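`C/[N+:7]([O-:3])=[CH:9]/c1cccs1.C/[CH:2]=[CH:4]/OC(F)(F)F`

What happens to the barrier of this cycloaddition, and to its transition state, when the 2-thienyl group on C9 is replaced by an acetyl group?

Let us begin with the drawing: `C/[N+:7]([O-:3])=[CH:9]/c1cccs1.C/[CH:2]=[CH:4]/OC(F)(F)F>>C[N:7]1[O:3][C@H:4](OC(F)(F)F)[C@@H:2](C)[C@H:9]1c1cccs1`. In the nitrone `C/[N+:7]([O-:3])=[CH:9]/c1cccs1`, C9 carries a hydrogen and the 2-thienyl ring and is joined by a double bond to N7, and N7 carries a methyl group and O3. In the alkene `C/[CH:2]=[CH:4]/OC(F)(F)F`, C2 carries a methyl group and C4 carries the trifluoromethoxy group. Two bonds form, C9-C2 and O3-C4, and a five-membered ring closes. The second nitrone is `CC(=O)/[CH:9]=[N+:7](/C)[O-:3]`, with an acetyl group in place of the ring on C9. The alkene stays the same. The one change therefore sits directly on an atom that gains a bond.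

The forecaster reasoned that the alkene would be the electron-rich partner of the pair. It expected the acetyl group to pull electron density out of the carbon-nitrogen double bond and to make C9 more electrophilic toward C2. The 2-thienyl ring should stabilize its nitrone by delocalization, and part of that stabilization would be lost at the transition state. The forecaster concluded that the acetyl member would have the lower barrier, and that the trifluoromethoxy group would keep the gap in check.

Now for the energies: unless something else is named, barriers are counted from the complex of the two partners and given in electronic energy, in the gas phase, at ωB97M-V/def2-TZVP//B3LYP-D3(BJ)/def2-SVP. Each member's transition state is the exo one; the endo paths are not compared here. Endo and exo go by the alkene's methyl group here, and not by its ether group. On the order of the two members, the blind forecast that the acetyl member would have the lower barrier holds: the barrier in electronic energy above the complex of the two partners at ωB97M-V/def2-TZVP//B3LYP-D3(BJ)/def2-SVP in the gas phase for the acetyl member, 22.1 kcal/mol, is lower than that for the 2-thienyl member, 25.3 kcal/mol. The blind forecast of 2.5 kcal/mol for the gap by which the acetyl member would lie below the other, both barriers taken in electronic energy above the complex of the two partners at ωB97M-V/def2-TZVP//B3LYP-D3(BJ)/def2-SVP in the gas phase, came out 0.7 kcal/mol too small, which counts as a hit. Going from one member to the other, the barrier in electronic energy above the complex of the two partners at ωB97M-V/def2-TZVP//B3LYP-D3(BJ)/def2-SVP in the gas phase of the 2-thienyl member lies 3.2 kcal/mol above that of the acetyl member.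

Next, look inside the two transition states. For this, charges are IAO charges and bond orders are Wiberg bond orders in the IAO basis, at B3LYP-D3(BJ)/def2-SVP. Our questions start at C9, the atom that carries the change, with the new bond C9-C2, and then move on to O3-C4. Across the pair, the two members are about the same in the share of its change in bond order that C9-C2 has made, the share of its change in bond order that O3-C4 has made, the charge on O3, the charge on C2 and the charge on C4, all at the transition state. Within the acetyl member, C9-C2 and O3-C4 are about equally far along at the transition state of the acetyl member. At C9 itself, the charge on C9 at the transition state of the acetyl member, -0.09 e, is more negative than that at the transition state of the 2-thienyl member, -0.03 e.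

At the end of the path, with the ring closed, the reaction energy in electronic energy between the minima at the two ends of the path at ωB97M-V/def2-TZVP//B3LYP-D3(BJ)/def2-SVP in the gas phase for the acetyl member, -31.0 kcal/mol, is lower than that for the 2-thienyl member, -25.3 kcal/mol.

Finally, compare one further pair of barriers. The acetyl member also has a barrier for the acetyl member of 19.4 kcal/mol in electronic energy above the complex of the two partners at B3LYP-D3(BJ)/def2-SVP in the gas phase. Beside it, the 2-thienyl member has a barrier for the 2-thienyl member of 22.5 kcal/mol in electronic energy above the complex of the two partners at B3LYP-D3(BJ)/def2-SVP in the gas phase.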